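`O=[C:3]1C[C:8](O)=[C:4](O)[C:6]1=[O:5]`

C8-C3 has to form and C6-C3 has to break. That is the core of the step, and I start from there. The reactant is `O=[C:3]1C[C:8](O)=[C:4](O)[C:6]1=[O:5]`, a five-membered carbon ring. C3 is a ketone carbon. It is bonded to C6, to a methylene carbon, and to its own oxygen. The methylene carbon is also bonded to C8. C8 carries a hydroxyl group and is double-bonded to C4. C4 carries the other hydroxyl group and is bonded to C6, which carries O5.

Now I move C3. It lets go of C6 and attaches to C8. C3, the methylene carbon and C8 then make a three-membered ring, so the product `O=[C:3]1C[C:8]1(O)[C:4](O)=[C:6]=[O:5]` holds a small ring with a ketone in it. C4-C8 drops to a single bond. C4-C6 rises to a double bond. C6 keeps its double bond to O5, and it now has two neighbours, C4 and O5. That end of the molecule is a ketene.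

Which atoms take part at the saddle point? C3, C6, C4 and C8. The reacting atoms form a ring of four atoms there.

How high is the climb? Before any energy I fix the convention: unless something else is named, an energy here is an electronic energy at B3LYP-D3(BJ)/def2-SVP in the gas phase, and a barrier is counted from the minimum at the reactant end of the path.

At the geometry's own level I find an 85.0 kcal/mol barrier in electronic energy above the minimum at the reactant end of the path at B3LYP-D3(BJ)/def2-SVP in the gas phase. And where does the product end lie? The same level yields a reaction energy in electronic energy between the minima at the two ends of the path at B3LYP-D3(BJ)/def2-SVP in the gas phase that comes to 66.9 kcal/mol.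

How does the number move when the level changes? I begin with the same level stripped of its dispersion term. That single point delivers an 84.7 kcal/mol barrier in electronic energy above the minimum at the reactant end of the path at B3LYP/def2-SVP//B3LYP-D3(BJ)/def2-SVP in the gas phase. For the term itself, at B3LYP-D3(BJ)/def2-SVP, in electronic energy, the D3(BJ) dispersion term moves the barrier, counted from the minimum at the reactant end of the path, by 0.3 kcal/mol, which counts as about the same. The product end here shows a reaction energy in electronic energy between the minima at the two ends of the path at B3LYP/def2-SVP//B3LYP-D3(BJ)/def2-SVP in the gas phase that comes to 66.1 kcal/mol.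

Next comes the remaining level. On the product side it has a reaction energy in electronic energy between the minima at the two ends of the path at ωB97M-V/def2-TZVP//B3LYP-D3(BJ)/def2-SVP in the gas phase that comes to 63.9 kcal/mol. For the climb it returns an 86.5 kcal/mol barrier in electronic energy above the minimum at the reactant end of the path at ωB97M-V/def2-TZVP//B3LYP-D3(BJ)/def2-SVP in the gas phase. As for the shift, set against B3LYP-D3(BJ)/def2-SVP, ωB97M-V/def2-TZVP//B3LYP-D3(BJ)/def2-SVP raises the barrier, counted from the minimum at the reactant end of the path, by 1.4 kcal/mol, both in electronic energy in the gas phase.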